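Exam question: follow the step `FC(F)/[C:4](=[O+:7]/[O-:5])[CH:9](F)F>>FC(F)[C:4]([O:7][OH:5])=[C:9](F)F` along its path from the reactant end to the product end, and state where its transition state lies and how high its barrier is.

Answer: the bond H9-O5 has to be made and the bond H9-C9 has to be broken. H9 stands on C9 in the reactant and on O5 in the product, and it travels along the four-atom chain C9, C4, O7, O5. Beyond these two bonds, the drawn structures demand changes in the skeleton. C4-O7 drops to a single bond, and C9-C4 rises to a double bond. As drawn, O7 carries a positive formal charge and O5 a negative one, and the product carries neither charge.

The atoms can be read one by one. C9 starts with four single bonds, to H9, to C4 and to two fluorine atoms, and ends with a double bond to C4 and its two fluorine atoms. O5 starts as a terminal oxygen bonded to O7 alone, and ends bonded to O7 and to the former H9. C4 also carries a second difluoromethyl group, and that group keeps its hydrogen and both of its fluorine atoms in the drawn product. H9 is therefore the only hydrogen that changes its partner. The open matters are these: where the transition state stands on the path, how high it lies, and what energy separates the two ends.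

The step drawn here, read from left to right, is a 1,4-shift of a hydrogen from the syn alkyl group of a carbonyl oxide to its end oxygen.

Here the level is B3LYP-D3(BJ)/def2-SVP in the gas phase, energies are told in electronic energy and a barrier is measured from the minimum at the reactant end of the path, save where something else is named. Bond orders are Wiberg bond orders in the IAO basis. The path runs in one stage.

The bonds to look at on the climb are H9-O5 and H9-C9. 24% of the way along the stretch of the path in which the bonds change, the electronic energy at B3LYP-D3(BJ)/def2-SVP in the gas phase lies 15.9 kcal/mol above the minimum at the reactant end of the path; H9-O5 measures 1.63 Å (bond order 0.15), H9-C9 measures 1.17 Å (0.74).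

Where does the transition state lie within the stretch in which the bonds change? 45% of the stretch of the path in which the bonds change lies before the transition state. And how does it rank as early, central or late? Early or late is judged here by the bond orders: on average the two forming and breaking bonds have come 50% of their way at the transition state (early under 40%, late over 60%), which makes it central; the place on the way, in per cent of the stretch, is a second measure.

How high is the barrier? The calculation gives a barrier of 24.8 kcal/mol at B3LYP-D3(BJ)/def2-SVP in the gas phase, in electronic energy, above the minimum at the reactant end of the path. Beside it stands a barrier of 24.4 kcal/mol at ωB97M-V/def2-TZVP//B3LYP-D3(BJ)/def2-SVP in the gas phase, in electronic energy, above the minimum at the reactant end of the path.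

On the descent, the atoms to look at are again H9, O5 and C9. 96% of the way along the stretch of the path in which the bonds change, the electronic energy at B3LYP-D3(BJ)/def2-SVP in the gas phase lies 6.6 kcal/mol above the minimum at the reactant end of the path; H9-O5 measures 0.99 Å (bond order 0.80), H9-C9 measures 1.97 Å (0.05).

From the point at 96% of that stretch the energy has 30.9 kcal/mol yet to fall to the minimum at the product end of the path. The step has a -24.3 kcal/mol reaction energy at B3LYP-D3(BJ)/def2-SVP in the gas phase, in electronic energy, between the minima at the two ends of the path.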